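Two bonds have to form and two have to break in this reaction: `C[C:10]1=[CH:1][CH:6]=[C:3](C(F)(F)F)[CH2:11][CH2:9]1.N#C/[CH:5]=[CH:7]\C#N>>C[c:10]1[cH:1][cH:6][c:3](C(F)(F)F)[cH:11][cH:9]1.N#C[CH2:5][CH2:7]C#N`. H11-C5 and H9-C7 form, while H11-C11 and C9-H9 break.

As drawn, from left to right, this step is a transfer of two hydrogens from a dihydroarene to an alkene, drawn as one step.

Follow the atoms with me. The ring of the first reactant has six members. It carries a methyl group on C10 and a trifluoromethyl group on C3, and it ends as a benzene ring. H11 leaves C11 and lands on C5, and H9 leaves C9 and lands on C7. Are C11 and C9 neighbours? Yes, they are joined directly, so both hydrogens depart from adjacent ring atoms, and C11-C9 gains double-bond character. C5 and C7 are the two alkene carbons, each bearing a cyano group, and C5-C7 drops to a single bond.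

Now ask yourself two things. How high is the saddle point between these two ends? And is that height one number, or does it change with the kind of energy you quote? You need a convention before you can say. What follows is electronic energy at ωB97M-V/def2-TZVP on geometries from B3LYP-D3(BJ)/def2-SVP in the gas phase, with each barrier counted from the separated molecules, wherever nothing else is named.

For this pair of molecules the calculation gives a barrier of 30.4 kcal/mol at ωB97M-V/def2-TZVP//B3LYP-D3(BJ)/def2-SVP in the gas phase, in electronic energy, above the separated molecules.

What does zero-point energy do? With it included, the same saddle point carries a barrier of 26.9 kcal/mol at ωB97M-V/def2-TZVP//B3LYP-D3(BJ)/def2-SVP in the gas phase, in electronic energy with zero-point energy, above the separated molecules.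

The enthalpy of activation is the difference in enthalpy between the transition state and the separated starting molecules. Here you get a barrier of 26.6 kcal/mol at ωB97M-V/def2-TZVP//B3LYP-D3(BJ)/def2-SVP in the gas phase, in enthalpy, above the separated molecules.

Now turn to free energy. With every mode treated as harmonic, the saddle point carries a barrier of 39.5 kcal/mol at ωB97M-V/def2-TZVP//B3LYP-D3(BJ)/def2-SVP in the gas phase, in free energy (harmonic, 1 atm), above the separated molecules.

And the low modes? Treated after Grimme, they give a barrier of 40.5 kcal/mol at ωB97M-V/def2-TZVP//B3LYP-D3(BJ)/def2-SVP in the gas phase, in free energy (low modes after Grimme, 1 atm), above the separated molecules.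

What remains is the standard state. Harmonic modes at the other standard state give a barrier of 37.6 kcal/mol at ωB97M-V/def2-TZVP//B3LYP-D3(BJ)/def2-SVP in the gas phase, in free energy (harmonic, 1 M), above the separated molecules. That standard state with the low modes after Grimme gives a barrier of 38.6 kcal/mol at ωB97M-V/def2-TZVP//B3LYP-D3(BJ)/def2-SVP in the gas phase, in free energy (low modes after Grimme, 1 M), above the separated molecules.

Where does the step lead? The reaction has a -35.4 kcal/mol reaction energy at B3LYP-D3(BJ)/def2-SVP in the gas phase, in electronic energy, between the minima at the two ends of the path. The step shows a -37.0 kcal/mol reaction energy at ωB97M-V/def2-TZVP//B3LYP-D3(BJ)/def2-SVP in the gas phase, in electronic energy, between the minima at the two ends of the path.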